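`O=C[C:6]([CH:4]=[CH2:5])=[CH2:9].C/[N:3]=[CH:1]/c1ccncc1`

Notes to self, starting from what sits where. C6 carries the formyl group and is bonded to two other carbons: the methylene end C9, and C4, which is double-bonded to the methylene end C5. On the other partner, N3 has a methyl group and is double-bonded to C1, and C1 carries a pyridine ring and one hydrogen.

The step as drawn: `O=C[C:6]([CH:4]=[CH2:5])=[CH2:9].C/[N:3]=[CH:1]/c1ccncc1>>C[N:3]1[CH2:9][C:6](C=O)=[CH:4][CH2:5][C@@H:1]1c1ccncc1`.

The step drawn here, read from left to right, is a hetero-Diels-Alder reaction of a diene with a heterodienophile.

Reading the drawing: two bonds form, C5-C1 and C9-N3, and the product has a six-membered ring made of N3, C9, C6, C4, C5 and C1. C1-N3, C5-C4 and C6-C9 each drop to a single bond, and C4-C6 rises to a double bond. The saddle point is endo, and its reacting atoms form a ring of six atoms.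

The saddle point and the minima on both sides were optimised at B3LYP-D3(BJ)/def2-SVP in the gas phase. Every other level below is a single point on those geometries. Open questions: how high is the barrier at the geometry's own level, and how far does the number differ at each of the others? What does each level give for the reaction energy?

For these notes, unless something else is named, barriers are counted from the separated molecules and given in electronic energy, in the gas phase, at B3LYP-D3(BJ)/def2-SVP.

The geometry's own level gives a barrier of 7.4 kcal/mol above the separated molecules, in electronic energy at B3LYP-D3(BJ)/def2-SVP in the gas phase. For the whole step, the calculation has a reaction energy that comes to -35.4 kcal/mol between the separate, relaxed molecules of the two sides, in electronic energy at B3LYP-D3(BJ)/def2-SVP in the gas phase.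

Next in line is a single point with the same basis set. It comes to a barrier of 19.7 kcal/mol above the separated molecules, in electronic energy at B3LYP/def2-SVP//B3LYP-D3(BJ)/def2-SVP in the gas phase. Beside that stands a reaction energy that comes to -26.1 kcal/mol between the separate, relaxed molecules of the two sides, in electronic energy at B3LYP/def2-SVP//B3LYP-D3(BJ)/def2-SVP in the gas phase. At B3LYP-D3(BJ)/def2-SVP, in electronic energy, the D3(BJ) dispersion term lowers the barrier, counted from the separated molecules, by 12.3 kcal/mol.

What about a change of basis set alone? Here the calculation arrives at a barrier of 11.0 kcal/mol above the separated molecules, in electronic energy at B3LYP-D3(BJ)/def2-TZVP//B3LYP-D3(BJ)/def2-SVP in the gas phase. For the two sides, this single point has a reaction energy that comes to -28.7 kcal/mol between the separate, relaxed molecules of the two sides, in electronic energy at B3LYP-D3(BJ)/def2-TZVP//B3LYP-D3(BJ)/def2-SVP in the gas phase. Set against B3LYP-D3(BJ)/def2-SVP, B3LYP-D3(BJ)/def2-TZVP//B3LYP-D3(BJ)/def2-SVP raises the barrier, counted from the separated molecules, by 3.6 kcal/mol; both barriers are in electronic energy in the gas phase.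

Then the basis set stays and another functional comes in. Its single point yields a barrier of 12.9 kcal/mol above the separated molecules, in electronic energy at M06-2X/def2-TZVP//B3LYP-D3(BJ)/def2-SVP in the gas phase. The step as a whole comes with a reaction energy that comes to -35.8 kcal/mol between the separate, relaxed molecules of the two sides, in electronic energy at M06-2X/def2-TZVP//B3LYP-D3(BJ)/def2-SVP in the gas phase. Set against B3LYP-D3(BJ)/def2-SVP, M06-2X/def2-TZVP//B3LYP-D3(BJ)/def2-SVP raises the barrier, counted from the separated molecules, by 5.5 kcal/mol; both barriers are in electronic energy in the gas phase.

Last comes a single point where functional and basis set both differ from the geometry's own level. Its entry is a barrier of 12.4 kcal/mol above the separated molecules, in electronic energy at ωB97X-D/6-311+G(d,p)//B3LYP-D3(BJ)/def2-SVP in the gas phase. For the two sides, it has a reaction energy that comes to -38.5 kcal/mol between the separate, relaxed molecules of the two sides, in electronic energy at ωB97X-D/6-311+G(d,p)//B3LYP-D3(BJ)/def2-SVP in the gas phase. Set against B3LYP-D3(BJ)/def2-SVP, ωB97X-D/6-311+G(d,p)//B3LYP-D3(BJ)/def2-SVP raises the barrier, counted from the separated molecules, by 5.0 kcal/mol; both barriers are in electronic energy in the gas phase.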